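In `CS(=O)(=O)[N:2]=[N+:5]=[N-:4].Brc1ccc([C:1]#[CH:9])cc1>>CS(=O)(=O)[n:2]1[n:5][n:4][c:1](-c2ccc(Br)cc2)[cH:9]1`, which bonds have to change, and how high is the barrier for that change?

Two bonds have to be made: N2-C9 forms and N4-C1 forms. None has to be broken outright, and two bonds give up bond order in their place, N5-N4 and C9-C1. Let us read that off the drawing, atom by atom. On the left stands the azide, a chain of three nitrogens. N2 is the nitrogen joined to the sulfur of the methanesulfonyl group, N5 is the middle nitrogen with the formal positive charge, and N4 is the terminal nitrogen with the formal negative charge. Beside it stands the alkyne. C9 is the terminal carbon and carries a hydrogen, and C1 is the inner carbon, joined to a bromophenyl group with the bromine para to the alkyne. Now look at the right-hand side. N2 has kept its sulfonyl group and is bonded to C9, while N4 is bonded to C1, which has kept the bromophenyl group. So the two ends of the azide chain bridge the two alkyne carbons, and a ring closes. The new ring has five atoms: N2, N5, N4, C1 and C9. That ring is a triazole, and C9 keeps its hydrogen. The triple bond C9-C1 of the alkyne has become a ring bond. The bromine and the methyl group on sulfur take no part in the bond changes. Both new bonds belong to the same step, and the question now is how high its saddle point stands.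

Each number in a solvent rests on single points at the gas-phase geometries, in electronic energy at B3LYP-D3(BJ)/def2-SVP, and is set against the gas phase; the barrier is counted from the complex of the two partners; up to 0.5 kcal/mol counts as about the same. Forming N2-C9 and N4-C1 in this step meets a barrier of 22.3 kcal/mol in the gas phase in the calculation. In acetonitrile the conductor-like model raises the barrier by 0.8 kcal/mol and SMD raises it by 0.1 kcal/mol: the second counts as about the same as in the gas phase. In toluene the conductor-like model raises the barrier by 0.5 kcal/mol and SMD lowers it by 0.4 kcal/mol: both count as about the same as in the gas phase. In the conductor-like model the barrier comes out about the same in acetonitrile and in toluene: 0.3 kcal/mol apart. The charges are IAO charges. The labelled atoms are the three nitrogens N2, N5 and N4 of the azide chain and the two alkyne carbons C1 and C9; at them N2-C9 and N4-C1 form, and N5-N4 and C9-C1 drop in bond order. At the transition state the labelled atoms bear 0.26 e less charge, signs aside, than at the reactant end of the path. Take 100 steps computed alike whose labelled atoms bear over 0.10 e less charge, signs aside, at the transition state: acetonitrile in the conductor-like model lowers the barrier in 31 of them, leaves it about the same in 35 and raises it in 34; this step is among the 34 with the higher barrier; in SMD acetonitrile leaves this step's barrier about the same.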